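The 4-nitrophenyl member: `C/[N+:3]([CH2-:7])=[CH:6]/c1ccc([N+](=O)[O-])cc1.[CH:1]#[CH:2]>>C[N:3]1[CH2:7][CH:2]=[CH:1][C@@H:6]1c1ccc([N+](=O)[O-])cc1`. The acetyl member: `C/[N+:3]([CH2-:7])=[CH:6]/[C:4](C)=O.[CH:1]#[CH:2]>>C[N:3]1[CH2:7][CH:2]=[CH:1][C@@H:6]1[C:4](C)=O`. As drawn, from left to right, either reaction is a 1,3-dipolar cycloaddition of an azomethine ylide to an alkyne.

Both reactions share the same alkyne, ethyne, with its triple bond C1-C2, and the same three-atom unit of C7, N3 and C6 in the other partner. In that unit, N3 carries a formal positive charge and a methyl group, C7 is a methylene end with a formal negative charge, and C6 is a carbon with one hydrogen, joined to N3 by a double bond. Each reaction forms two bonds, C6-C1 and C7-C2, and no bond breaks in the drawing. C1-C2 is a triple bond in ethyne and a double bond in the product. The double bond at N3 is drawn single in the product, where N3 is neutral and has three single bonds.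

The one group that differs is the substituent on C6. In the 4-nitrophenyl member it is a benzene ring, bound to C6 through a ring carbon, with a nitro group para to that carbon. In the acetyl member it is a carbonyl carbon, C4, bound to C6 and bearing a methyl group and an oxygen. In both members the changed group stands directly on C6, an atom at one end of the new bond C6-C1.

Each product holds one five-membered ring containing one nitrogen. The atoms of that ring, in order, are N3, C7, C2, C1 and C6. The methyl group stays on N3, and the changed group stays on C6, a stereocentre as drawn.

Each structure is the one optimised at B3LYP-D3(BJ)/def2-SVP, whatever the level of its energy; the kind of energy and the medium stay the same throughout: electronic energy, in the gas phase; two barriers that lie 1.0 kcal/mol or less apart count as too close to call; a barrier means, for both members, the height above the separated molecules. The 4-nitrophenyl member comes to a barrier of 2.9 kcal/mol at M06-2X/def2-TZVP, the acetyl member to one of 6.0 kcal/mol: the 4-nitrophenyl member has the lower one, by 3.1 kcal/mol. At ωB97M-V/def2-TZVP the calculation gives 2.2 kcal/mol for the 4-nitrophenyl member and 5.9 kcal/mol for the acetyl member: the 4-nitrophenyl member has the lower one, by 3.7 kcal/mol. Set against M06-2X/def2-TZVP, ωB97M-V/def2-TZVP moves the 4-nitrophenyl member's barrier by -0.7 kcal/mol and the acetyl member's by -0.1 kcal/mol: the gap (the acetyl member's barrier less the 4-nitrophenyl member's) goes from +3.1 kcal/mol to +3.7 kcal/mol and so moves by 0.6 kcal/mol. Taking the counted pairs of the class together, 77 pairs of 77 reactions, barriers move by 0.6 kcal/mol in the median, gaps by 0.2 kcal/mol, each taken without its sign; in eight of ten pairs the gap moves by 0.3 kcal/mol at most; the order that is called at M06-2X/def2-TZVP, in 51 pairs, stands at ωB97M-V/def2-TZVP in 45, is turned round in none and is too close to call in 6; this pair is among those counted. Turning to a further pair of the class, the gap at M06-2X/def2-TZVP stands for the gap at ωB97M-V/def2-TZVP, give or take 0.3 kcal/mol in eight cases of ten; the barriers themselves move at least twice as far: 0.6 kcal/mol in the median against 0.2 kcal/mol; how true either level is lies outside these numbers. Here the gap moves by 0.6 kcal/mol and so lies beyond the 0.3 kcal/mol that eight of ten keep; the 4-nitrophenyl member has the lower barrier at M06-2X/def2-TZVP and at ωB97M-V/def2-TZVP alike: the order holds.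

How often such an estimate holds was counted on some computed cases of the class; for further cases it may hold less often.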